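`C/[N:7]=[C:6](\c1ccco1)[O:8][c:4]1ccccc1>>C[N:7]([C:6](c1ccco1)=[O:8])[c:4]1ccccc1`

`C/[N:7]=[C:6](\c1ccc(C#N)cc1)[O:8][c:4]1ccccc1>>C[N:7]([C:6](c1ccc(C#N)cc1)=[O:8])[c:4]1ccccc1`

One class holds both reactions shown: taken from left to right as drawn, either one is a Chapman rearrangement.

One group separates the two structures: the group on C6, a 2-furyl group in the 2-furyl member and a 4-cyanophenyl group in the 4-cyanophenyl member. The left-hand side of each reaction is one neutral molecule, in which C6 carries that group, a double bond to N7 and a single bond to O8; N7 also bears a methyl group, and O8 bears a phenyl ring through its carbon C4. The right-hand side is again one molecule, with the phenyl ring on N7 beside the methyl group. In both members the right-hand side has the new bond C4-N7, and C4-O8 is lost. C6-N7 drops to a single bond, and O8-C6 rises to a double bond. The changed group sits on C6 on both sides, and C6 is itself an atom whose bonds change. N7 and O8 are its neighbours there, and C4 stands two bonds from C6: through O8 on the left-hand side, through N7 on the right-hand side. In the 2-furyl member the five-membered ring is joined to C6 at the ring carbon next to the ring oxygen. In the 4-cyanophenyl member the six-membered ring is joined to C6 at the carbon opposite the one that bears the cyano group.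

Reaction energies are ranked with their signs, the more negative being the lower, and not ranked at 1.0 kcal/mol or less apart; one definition serves both members: right-hand side less left-hand side, taken between the reactant and the product, each at its lowest located minimum; the four numbers rest on the structures optimised in the gas phase; only the medium changes; the reaction energies stay electronic and at B3LYP-D3(BJ)/def2-SVP.

For the reaction energy in the gas phase the calculation returns -20.6 kcal/mol for the 2-furyl member and -22.6 kcal/mol for the 4-cyanophenyl member: the 4-cyanophenyl member is lower in reaction energy by 2.0 kcal/mol.

Taken in a conductor-like polarizable continuum model of acetonitrile, the reaction energy is -22.3 kcal/mol in the 2-furyl member's case and -23.4 kcal/mol in the 4-cyanophenyl member's, so that the 4-cyanophenyl member lies 1.1 kcal/mol lower.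

On paper, the 4-cyanophenyl member's reaction forwards and the 2-furyl member's backwards add up to an exchange, whose energy is the 4-cyanophenyl member's reaction energy less the 2-furyl member's.

The step from the gas phase to the conductor-like model of acetonitrile changes the reaction energy of the 2-furyl member by -1.7 kcal/mol and that of the 4-cyanophenyl member by -0.8 kcal/mol; with its sign, the difference is -2.0 kcal/mol before and -1.1 kcal/mol after the change, 0.9 kcal/mol apart.

Within the class (178 counted pairs from 132 reactions), a pair's difference changes by a median of 0.3 kcal/mol, against 1.3 kcal/mol for a reaction energy alone, both as sizes; in eight pairs out of ten the change is 0.9 kcal/mol or less; ranking is possible in the gas phase for 67 pairs: in the conductor-like model of acetonitrile the ranking comes out the same in 47, opposite in 1, too close to call in 19; this pair is one of the pairs counted for the class.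

For a pair of the class that was not counted, no correction is applied: the difference in the gas phase is taken over in the conductor-like model of acetonitrile, and eight times out of ten that misses by 0.9 kcal/mol or less; in 47 of the 67 ranked pairs the lower member stays the same; a difference changes by 0.3 kcal/mol in the median, a reaction energy on its own shifts by 1.3 kcal/mol: at least twice as much; what is measured is the change of medium, not the error of the continuum model.

Carried over unchanged, this pair's difference would be off by 0.9 kcal/mol, within the 0.9 kcal/mol allowed; the ranking is the same both times: the 4-cyanophenyl member lies lower in the gas phase and in the conductor-like model of acetonitrile.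

How often such an estimate holds was counted on some computed cases of the class; for further cases it may hold less often.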